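`C[C:8](Cl)=[C:2]=O.CC(C)C=[C:3]=[O:6]`

A methyl group and a chlorine atom sit on C8 of `CC(Cl)=C=O`, and an isopropyl group sits on the carbon next to C3 of `CC(C)C=C=O`; with labels, the step is drawn as `C[C:8](Cl)=[C:2]=O.CC(C)C=[C:3]=[O:6]>>CC(C)/C=[C:3]1\[C@:8](C)(Cl)[C:2](=O)[O:6]1`. The step drawn here, read from left to right, is a [2+2] cycloaddition of two ketenes to a 4-alkylidene beta-lactone (the diketene type). The ketene bearing chlorine brings C8 and C2, joined by a double bond, with C2 as the central carbon of its ketene unit and an unlabelled oxygen on C2. The ketene bearing the isopropyl group brings C3 and O6, also joined by a double bond, with C3 as the central carbon of its ketene unit. The product side holds one molecule, `CC(C)/C=[C:3]1/[O:6][C:2](=O)[C@@:8]1(C)Cl`. Two bonds are new there: C8-C3 forms between the chlorine-bearing carbon of one ketene and the central carbon of the other, and C2-O6 forms between the central carbon of the chlorine-bearing ketene and the oxygen of the other. C8-C2 drops to a single bond, and C3-O6 drops to a single bond. The atoms C3, C8, C2 and O6 make up a four-membered ring, a lactone with O6 as its ring oxygen and C2 as its carbonyl carbon. The carbon bearing the isopropyl group lies outside that ring, doubly bonded to C3. C8 is a stereocentre in the product, drawn with one configuration, and the exocyclic double bond is drawn with one geometry. Throughout this class two molecules become one; energies, geometries and harmonic frequencies alike come from B3LYP-D3(BJ)/def2-SVP, gas phase; a reaction energy here is the product side's energy less the reactant side's, taken between the separate, relaxed molecules of the two sides. This step has an electronic reaction energy of -36.2 kcal/mol; with zero-point energy it stands at -32.4 kcal/mol: a correction of +3.8 kcal/mol. Zero-point energy is what vibrations hold even at absolute zero; two molecules end as one, so free motion has turned into further vibrations, and the product side holds more zero-point energy. Over all 22,029 computed steps in which two molecules become one, whatever their class, none larger than 28 non-hydrogen atoms, the median of the corrections is +4.5 kcal/mol and four in five fall between +3.4 kcal/mol and +5.6 kcal/mol; without a class to go by, the estimate is the electronic reaction energy plus 4.5 kcal/mol, give or take 1.1 kcal/mol. That count is mostly of cycloadditions, though, and a whole class of any kind can lie outside its margin. Narrowed to this class (134 counted steps) the median correction is +4.1 kcal/mol and four in five fall between +3.8 kcal/mol and +4.7 kcal/mol; the step told here stands at the lower end of that range. Knowing the class sharpens the estimate: add 4.1 kcal/mol to the electronic reaction energy of a further step to reach the one with zero-point energy, margin 0.6 kcal/mol, as far as that range reaches from the median; a margin here is on the correction alone, not on the reaction energy's own accuracy. The coarser rule, worked on this step, gives -31.7 kcal/mol where the calculation has -32.4 kcal/mol: 0.7 kcal/mol apart, inside the coarser rule's margin of 1.1 kcal/mol. With the class's median instead, -36.2 kcal/mol plus 4.1 kcal/mol makes -32.1 kcal/mol, 0.3 kcal/mol away from the computed -32.4 kcal/mol, inside the class's margin of 0.6 kcal/mol; here the class's rule comes nearer.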